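`[CH2:4]=[N+:5]=[N-:6].COC(=O)[CH:8]=[C:1](C)C>>COC(=O)[C@H:8]1[N:6]=[N:5][CH2:4][C:1]1(C)C`

`[CH2:4]=[N+:5]=[N-:6].CC(=O)O[CH:8]=[C:1](C)C>>CC(=O)O[C@@H:8]1[N:6]=[N:5][CH2:4][C:1]1(C)C`

Read from left to right, both reactions drawn here are of one class: each is a 1,3-dipolar cycloaddition of a diazo compound to an alkene.

Same in both: the diazo partner is diazomethane, with its methylene carbon C4 double-bonded to N5, which carries the formal plus charge, and N5 double-bonded to the terminal N6, which carries the formal minus charge. Same in both as well: the alkene carbon C1 bears two methyl groups and is double-bonded to C8, and C8 bears one hydrogen. Two bonds form, the same two in each reaction: C4-C1 and N6-C8. In the same step C4-N5 drops to a single bond and C1-C8 drops to a single bond. No bond is drawn as breaking outright.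

The one change is the group on C8. In the methoxycarbonyl member it is a methoxycarbonyl group, attached through its carbonyl carbon. In the acetoxy member it is an acetoxy group, attached through its single-bonded oxygen. Either way, the changed group stands directly on a reacting atom, one end of the new N6-C8 bond.

Each product is a neutral ring of five atoms, C1, C4, N5, N6 and C8, with N5 double-bonded to N6 and the changed group still on C8.

Gaps of 1.0 kcal/mol or less are left uncalled; one set of geometries, from the gas phase, serves both media; all barriers here are electronic energies from one level, B3LYP-D3(BJ)/def2-SVP; both members' barriers are counted from the separated molecules.

In the gas phase the calculation gives 12.3 kcal/mol for the methoxycarbonyl member and 17.5 kcal/mol for the acetoxy member; the gap is 5.2 kcal/mol, and the lower barrier is the methoxycarbonyl member's.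

In a conductor-like polarizable continuum model of toluene the barrier is 12.2 kcal/mol for the methoxycarbonyl member and 17.6 kcal/mol for the acetoxy member; between the two lies a gap of 5.4 kcal/mol, the methoxycarbonyl member being the lower.

Going from the gas phase to the conductor-like model of toluene, the barrier of the methoxycarbonyl member moves by -0.1 kcal/mol, that of the acetoxy member by +0.1 kcal/mol; with its sign, as the acetoxy member's barrier less the methoxycarbonyl member's, the gap reads +5.2 kcal/mol and then +5.4 kcal/mol: a move of 0.2 kcal/mol.

Over 121 counted pairs, made of 138 reactions of this class, by size, the median move is 0.5 kcal/mol for a barrier and 0.3 kcal/mol for a gap, and eight gaps of ten move by 0.6 kcal/mol or less; of the 101 pairs whose gap is called in the gas phase, the order in the conductor-like model of toluene is the same in 100, the reverse in none and too close to call in 1; the count takes in this pair too.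

If a further pair of this class is in question, the gap in the gas phase stands for the gap in the conductor-like model of toluene, give or take 0.6 kcal/mol in eight cases of ten; against a gap's 0.3 kcal/mol, a barrier's own median move is 0.5 kcal/mol: more, but not twice as much; these numbers leave aside how near the continuum model comes to the truth.

With 0.2 kcal/mol, the move of this pair's gap lies within the allowance of 0.6 kcal/mol; and the order stands: the lower barrier is the methoxycarbonyl member's in the gas phase and in the conductor-like model of toluene.

How often such an estimate holds was counted on some computed cases of the class; for further cases it may hold less often.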